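In `CNC(=O)[CH:4]1[O:3][NH:1]1` the reacting atoms C4, O3 and N1 make up a three-membered ring. C4 carries one hydrogen and the carbonyl carbon of an amide group, whose nitrogen bears a methyl group. N1 carries a hydrogen and is bonded to both O3 and C4. The product `CN/C([O-])=[CH:4]\[NH+:1]=[O:3]` is an open chain. C4-O3 breaks, and no bond forms. As drawn, N1 becomes doubly bonded to O3 and takes a formal positive charge, the former carbonyl oxygen becomes singly bonded to its carbon and takes a formal negative charge, and a double bond appears between C4 and the former carbonyl carbon. The reacting atoms form a ring of three atoms at the transition state.

From the structures alone, the forecaster reasoned that the electron pair of the breaking bond would stay with O3 and, mistakenly, that the neighbouring amide would supply electrons to C4; an amide attached through its carbonyl carbon in fact withdraws them. The forecaster thought that a product with separated charges should be costly without a surrounding medium. It reasoned that the saddle point should therefore look like the open form, with the ring bond largely gone. The forecaster argued that the shift of electrons toward the carbonyl oxygen and into the nitrogen-oxygen bond would accompany the stretching continuously, so that no separate event would interrupt the path. For the barrier, the forecaster expected help from the amide and the nitrogen lone pair to be set against the cost of ending in a charge-separated species.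

The path is now followed from the closed ring toward the open chain, with attention on the one bond that opens. Two conventions apply throughout: energies are given in electronic energy at B3LYP-D3(BJ)/def2-SVP in the gas phase, unless something else is named, and a barrier is counted from the minimum at the reactant end of the path; and the bond orders are of Wiberg's kind, in the IAO basis and the charges are IAO charges. The place to look near the reactant end is the carbon-oxygen edge of the ring: at 7% of the stretch of the path in which the bonds change the electronic energy at B3LYP-D3(BJ)/def2-SVP in the gas phase is 5.7 kcal/mol above the minimum at the reactant end of the path, with C4-O3 at 1.51 Å (bond order 0.90). What to watch next is the same edge, both its length and its bond order, near the other end of the stretch. There, at 92% of that stretch the energy is 41.8 kcal/mol, with C4-O3 at 1.99 Å (bond order 0.45). Where on this stretch is the saddle point? The transition state lies at 92% of the stretch of the path in which the bonds change. On its position, the blind forecast that the transition state would be late holds: judged by how far the bond changes have come, the transition state is late. Concerning the form of the profile, the forecast that the path would run in one stage holds: the path has a single stage. How high is the climb to the top? The geometry's own method yields a barrier of 41.8 kcal/mol in electronic energy above the minimum at the reactant end of the path at B3LYP-D3(BJ)/def2-SVP in the gas phase. A single-point energy on the same geometries gives a barrier of 46.5 kcal/mol in electronic energy above the minimum at the reactant end of the path at ωB97M-V/def2-TZVP//B3LYP-D3(BJ)/def2-SVP in the gas phase. The blind forecast of 34.0 kcal/mol for the barrier in electronic energy above the minimum at the reactant end of the path at B3LYP-D3(BJ)/def2-SVP in the gas phase was 7.8 kcal/mol too low.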